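Start with the two molecules as drawn, `c1ccc([N-:9][N+:1]#[CH:5])cc1` and `FC(F)(F)C[C:4]#[CH:6]`. In the nitrogen-bearing partner the phenyl group sits on N9, which carries the formal minus charge. N1 next to it carries the formal plus charge and is joined by a triple bond to C5, and C5 bears one hydrogen. In the alkyne the two triple-bonded carbons differ: C6 bears a hydrogen, while C4 bears the trifluoroethyl group, a methylene with the trifluoromethyl group on its far side. The ends of the chain N9, N1, C5 have to bond to the two alkyne carbons, and a five-membered ring of two nitrogens and three carbons closes. Two bonds form on each path, and there are exactly two ways to pair the ends.

One way is the substituted carbon at nitrogen path, `c1ccc([N-:9][N+:1]#[CH:5])cc1.FC(F)(F)C[C:4]#[CH:6]>>FC(F)(F)C[c:4]1[n:9](-c2ccccc2)[n:1][cH:5][cH:6]1`. Here C5-C6 forms and N9-C4 forms, which gives `FC(F)(F)Cc1ccnn1-c1ccccc1`, with the trifluoroethyl group on the ring carbon next to the phenyl-bearing nitrogen. The other way is the substituted carbon at carbon path, `c1ccc([N-:9][N+:1]#[CH:5])cc1.FC(F)(F)C[C:4]#[CH:6]>>FC(F)(F)C[c:4]1[cH:5][n:1][n:9](-c2ccccc2)[cH:6]1`. Here C5-C4 forms and N9-C6 forms, which gives `FC(F)(F)C[c:4]1[cH:5][n:1][n:9](-c2ccccc2)[cH:6]1`, with the trifluoroethyl group on the ring carbon between C5 and C6.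

Now the forecast from the structures alone. The forecaster pictured C5 as the nucleophilic end of the chain and N9 as the less nucleophilic one. The forecaster reasoned that the trifluoromethyl group would polarise the triple bond through the methylene and leave C6 as the electrophilic alkyne carbon. Matching the large orbital lobes should then pair C5 with C6 and N9 with C4. The forecaster judged that the phenyl group beside the trifluoroethyl group would carry a small penalty, and it argued that the orbital mismatch on the other path would count for more. The forecaster expected that the substituted carbon at nitrogen path would have the lower barrier, and it guessed a size for the gap.

Over to the calculation: the level is ωB97M-V/def2-TZVP//B3LYP-D3(BJ)/def2-SVP in the gas phase, the energies are given in electronic energy and a barrier is counted from the separated molecules, unless something else is named. On the ordering of the two barriers, the blind forecast that the substituted carbon at nitrogen path would have the lower barrier holds: the barrier in electronic energy above the separated molecules at ωB97M-V/def2-TZVP//B3LYP-D3(BJ)/def2-SVP in the gas phase on the substituted carbon at nitrogen path, 6.6 kcal/mol, is lower than that on the substituted carbon at carbon path, 8.8 kcal/mol. The blind forecast of 2.0 kcal/mol for the gap by which the substituted carbon at nitrogen path would lie below the other, both barriers taken in electronic energy above the separated molecules at ωB97M-V/def2-TZVP//B3LYP-D3(BJ)/def2-SVP in the gas phase, came out 0.2 kcal/mol too small, which counts as a hit.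

Next, the saddle points themselves. On both paths the reacting atoms form a ring of five atoms. The optimised structure on the substituted carbon at nitrogen path has lengths of 2.28 Å for C5-C6 and 2.56 Å for N9-C4 at the transition state of the substituted carbon at nitrogen path. For how far these bonds have come, by bond order is meant the Wiberg bond order in the IAO basis, at B3LYP-D3(BJ)/def2-SVP. C5-C6 has made 18% of its change in bond order at the transition state of the substituted carbon at nitrogen path, and N9-C4 has made 12% of its change in bond order.

Turning to the substituted carbon at carbon path, its saddle point has lengths of 2.31 Å for C5-C4 and 2.43 Å for N9-C6 at the transition state of the substituted carbon at carbon path. C5-C4 has made 18% of its change in bond order, and N9-C6 has made 15% of its change in bond order. C5-C4 and N9-C6 are about equally far along at the transition state of the substituted carbon at carbon path. For the position along the reaction coordinate, the transition state is early in both paths.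

Setting the two saddle points side by side, the barrier in electronic energy above the separated molecules at ωB97M-V/def2-TZVP//B3LYP-D3(BJ)/def2-SVP in the gas phase of the substituted carbon at nitrogen path lies 2.2 kcal/mol below that of the substituted carbon at carbon path. The substituted carbon at nitrogen path is favoured over the substituted carbon at carbon path, of the paths computed. As for the two pyrazole products, the reaction energy in electronic energy between the separate, relaxed molecules of the two sides at ωB97M-V/def2-TZVP//B3LYP-D3(BJ)/def2-SVP in the gas phase on the substituted carbon at carbon path, -111.4 kcal/mol, and that on the substituted carbon at nitrogen path, -110.9 kcal/mol, are about the same. The same two saddle points also have barriers at the level of the geometries, where the barrier in electronic energy above the separated molecules at B3LYP-D3(BJ)/def2-SVP in the gas phase on the substituted carbon at carbon path, 5.5 kcal/mol, is higher than that on the substituted carbon at nitrogen path, 3.0 kcal/mol.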